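Study notes on one step, drawn as `CC/[CH:9]=[N+:4](/C)[CH2-:2].C/[CH:1]=[CH:3]/C=O>>CC[C@@H:9]1[N:4](C)[CH2:2][C@@H:1](C)[C@@H:3]1C=O`.

On seeing these structures the forecaster thought that the ylide should carry a high-lying occupied frontier orbital and that the unsaturated aldehyde should be a good acceptor. The forecaster reasoned that the gap between those orbitals should be small and that the barrier should be low.

Before going on, the drawing itself. As drawn, from left to right, this step is a 1,3-dipolar cycloaddition of an azomethine ylide to an alkene. Partner A is `[CH2-:2]/[N+:4](C)=[CH:9]\CC`, which bears C2, N4 and C9, and partner B is `C/[CH:1]=[CH:3]/C=O`, which bears C1 and C3. C9 carries the ethyl group and N4 a methyl group, while C2 is a methylene end. On the other side, C1 carries a methyl group and C3 the formyl group. Two bonds form, C9-C3 and C2-C1, so a ring of five atoms closes: N4, C2, C1, C3 and C9. In the same step C9-N4 drops to a single bond, and so does C3-C1. Every heavy atom of both partners ends up in the product, and the ethyl, methyl and formyl groups stay on their atoms as substituents of the new ring.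

Back to the forecast, for the two new bonds. C2 was thought to be the most nucleophilic site. C1 should be the electrophilic position of the aldehyde, even with its methyl group. The forecaster concluded that C2-C1 should be the shorter forming bond at the transition state. C9-C3 would stay longer, since it would join two substituted centers. With both forming bonds still long and both fragments little distorted, the transition state should sit early on the path.

Items to check against the calculation: the barrier, the two forming distances, and where the transition state sits on the path. The path here runs through the exo transition state, with the aldehyde's carbonyl group s-trans to the reacting C3-C1 double bond.

What do the frontier levels look like with the partners taken apart? Partner A has the HOMO of partner A at -4.1 eV at B3LYP-D3(BJ)/def2-SVP and the LUMO of partner A at 0.0 eV at B3LYP-D3(BJ)/def2-SVP. Partner B has the HOMO of partner B at -6.9 eV at B3LYP-D3(BJ)/def2-SVP and the LUMO of partner B at -1.7 eV at B3LYP-D3(BJ)/def2-SVP. Taking the two crossings between the partners, the gap from the HOMO of partner A to the LUMO of partner B at B3LYP-D3(BJ)/def2-SVP, 2.4 eV, is smaller than the gap from the HOMO of partner B to the LUMO of partner A at B3LYP-D3(BJ)/def2-SVP, 7.0 eV.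

Now the energies, and a note on what they mean. Energies are given in electronic energy at ωB97M-V/def2-TZVP//B3LYP-D3(BJ)/def2-SVP in the gas phase and a barrier is counted from the complex of the two partners, unless something else is named. How high is the barrier, then? For this step the calculation has a barrier of 3.2 kcal/mol above the complex of the two partners, in electronic energy at ωB97M-V/def2-TZVP//B3LYP-D3(BJ)/def2-SVP in the gas phase. The blind forecast of 9.0 kcal/mol for the barrier in electronic energy above the complex of the two partners at ωB97M-V/def2-TZVP//B3LYP-D3(BJ)/def2-SVP in the gas phase was 5.8 kcal/mol too high. Over the whole path the calculation arrives at a reaction energy that comes to -58.0 kcal/mol between the minima at the two ends of the path, in electronic energy at ωB97M-V/def2-TZVP//B3LYP-D3(BJ)/def2-SVP in the gas phase.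

What does it cost to bring the partners into the geometry of the saddle point? On the price of reshaping each one, the electronic distortion energy of partner A at B3LYP-D3(BJ)/def2-SVP in the gas phase, 5.7 kcal/mol, and that of partner B, 5.1 kcal/mol, are about the same. Next comes an electronic interaction energy of -17.3 kcal/mol between the two distorted partners at the transition state at B3LYP-D3(BJ)/def2-SVP in the gas phase.

Now the forming bonds, one at a time, with the distances read straight off the optimised structure. The saddle point has a C9-C3 distance of 2.80 Å at the transition state, set against a C9-C3 distance of 1.57 Å at the product end of the path. The blind forecast of 2.65 Å for C9-C3 at the transition state was 0.15 Å too short, which counts as a hit. Turning to the other new bond, the structure shows a C2-C1 distance of 2.43 Å, set against a C2-C1 distance of 1.56 Å at the product end of the path. The blind forecast of 2.20 Å for C2-C1 at the transition state was 0.23 Å too short.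

Distances are one measure, and electron counts are another. Charges are IAO charges and bond orders are Wiberg bond orders in the IAO basis, at B3LYP-D3(BJ)/def2-SVP. In those terms the saddle point shows a C9-C3 bond order of 0.12 at the transition state and a C2-C1 bond order of 0.26. The bonds of the starting framework carry a C9-N4 bond order of 1.40, a C3-C1 bond order of 1.57 and a C2-N4 bond order of 1.28. Between the partners, partner A has given up 0.24 e of charge at the transition state, and partner B has taken up 0.24 e of charge at the transition state.

Last question for these notes: how far along the path does the saddle point sit? Bond by bond, C9-C3 has covered 13% of the way to its product bond order at the transition state, and C2-C1 has covered 25% of the way to its product bond order. The two forming bonds have made 19% of their change in bond order on average. The blind forecast that the transition state would be early holds: this is an early transition state.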